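The ring in which the bonds change has six atoms at the transition state, and all six can be picked out of the reaction as drawn: `CC(C)C[C@@H:9]([C:4]#[CH:7])[O:6][CH:5]=[CH2:2]>>CC(C)C[CH:9]=[C:4]=[CH:7][CH2:2][CH:5]=[O:6]`. Read along the chain, they are C2, C5, O6, C9, C4 and C7. Neither end of the reaction holds a ring as drawn: the ring exists only at the saddle point.

What does the reactant offer these six atoms? C9 is the stereocentre: it carries a hydrogen, the isobutyl group, O6 and C4. O6 ties C9 to a vinyl group, in which C5 stands next to the oxygen and C2 is the methylene end. C4 and C7 are the two carbons of a terminal alkyne, with C7 bearing the hydrogen. So C2 and C7 are the two ends of a chain of six atoms, with C5, O6, C9 and C4 between them.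

Which bonds must form and break? One bond forms, C2-C7, joining the two ends of that chain. One bond breaks, O6-C9, and this frees C9 from the oxygen. The four bonds left in the chain change order in the same step. C5-O6 rises to a double bond and C2-C5 drops to a single bond, so the vinyl ether unit turns into a carbonyl group. C9-C4 rises to a double bond, and C4-C7, a triple bond in the reactant, is a double bond in the product.

What comes out? The product `CC(C)C[CH:9]=[C:4]=[CH:7][CH2:2][CH:5]=[O:6]` is an isomer of the reactant, and no hydrogen has changed its atom. C9, C4 and C7 now form an allene, with C4 as its central carbon. The isobutyl group stays on C9. C5 and O6 are an aldehyde group, and C2 has become the methylene link between C7 and C5. The ether oxygen of the reactant is the carbonyl oxygen of the product.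

How high is the barrier to this reorganisation of six atoms?

No structure was relaxed in a solvent: each number there rests on single points at the gas-phase geometries and is set against the gas phase; energies are electronic, at B3LYP-D3(BJ)/def2-SVP, the barrier counted from the minimum at the reactant end of the path; 0.5 kcal/mol or less counts as about the same. The calculation gives this step a barrier of 24.1 kcal/mol in the gas phase.

Acetonitrile raises the barrier by 0.3 kcal/mol in the conductor-like model and lowers it by 0.1 kcal/mol in SMD: both count as about the same as in the gas phase. Toluene raises the barrier by 0.2 kcal/mol in the conductor-like model and lowers it by 0.5 kcal/mol in SMD: both count as about the same as in the gas phase. In the conductor-like model the barrier comes out about the same in acetonitrile and in toluene: 0.1 kcal/mol apart.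

By charge is meant the IAO charge. The labelled atoms are the vinyl carbons C2 and C5, the oxygen O6, the carbon C9 and the alkyne carbons C4 and C7, and at them C2-C7 forms, O6-C9 breaks, C5-O6 and C9-C4 rise to double bonds, C2-C5 drops to a single bond and C4-C7 goes from a triple to a double bond. Signs aside, the labelled atoms bear about as much charge at the transition state as at the reactant end of the path. Of every 100 steps computed alike whose labelled atoms bear about as much charge, signs aside, at the transition state, acetonitrile in the conductor-like model lowers the barrier in 51, leaves it about the same in 33 and raises it in 16: this step is one of the 33 with about the same barrier; in SMD acetonitrile leaves this step's barrier about the same.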